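`CC(C)(C)O/[C:5]([CH:3]=[CH2:7])=[CH:11]/[CH:10]=[CH:8]\[CH3:9]>>CC(C)(C)O[C:5](=[CH:3]/[CH3:7])/[CH:11]=[CH:10]\[CH:8]=[CH2:9]`

`c1cncc(/[C:5]([CH:3]=[CH2:7])=[CH:11]/[CH:10]=[CH:8]\[CH3:9])c1>>c1cncc([C:5](=[CH:3]/[CH3:7])/[CH:11]=[CH:10]\[CH:8]=[CH2:9])c1`

The two reactions drawn here belong to one class: read from left to right, each is a [1,7]-sigmatropic hydrogen shift.

The two structures differ at one position: the group on C5 is a tert-butoxy group in the tert-butoxy member and a 3-pyridyl group in the 3-pyridyl member. The rest of the drawing is common to both. Each reactant is an open chain of seven carbons, running C7, C3, C5, C11, C10, C8, C9, with three conjugated double bonds, C3-C7, C11-C5 and C8-C10, and a methyl end at C9. In both members the H9-C9 bond breaks and the H9-C7 bond forms: H9 passes from one end of the chain to the other. Along the chain, C3-C7, C11-C5 and C8-C10 each drop to a single bond, and C5-C3, C10-C11 and C9-C8 each rise to a double bond. The changed group stands on neither carbon that exchanges H9. Its carbon, C5, is separated from C7 by C3 and from C9 by C11, C10 and C8. The products are open trienes of seven carbons, with a methyl end at C7 and a methylene end at C9, and the group remains on C5, now a carbon of the double bond C5-C3.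

Every barrier below is computed at B3LYP-D3(BJ)/def2-SVP in the gas phase; either member's barrier starts from the reactant at its lowest located minimum; at 1.0 kcal/mol or less a gap counts as too close to call; no structure is optimised anew for the other kind of energy: geometries and harmonic frequencies are those of B3LYP-D3(BJ)/def2-SVP; the zero-point-corrected energy is the electronic energy plus the zero-point energy of the harmonic vibrations.

The barriers in electronic energy are 22.9 kcal/mol for the tert-butoxy member and 21.6 kcal/mol for the 3-pyridyl member: the two lie 1.3 kcal/mol apart, and the 3-pyridyl member has the lower barrier.

In the zero-point-corrected energy one finds a barrier of 20.6 kcal/mol for the tert-butoxy member and of 19.3 kcal/mol for the 3-pyridyl member; the 3-pyridyl member's is the lower by 1.3 kcal/mol.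

Between electronic energy and the zero-point-corrected energy the two barriers move by -2.3 kcal/mol (the tert-butoxy member) and -2.3 kcal/mol (the 3-pyridyl member); the gap, the 3-pyridyl member's barrier less the tert-butoxy member's, stays at -1.3 kcal/mol: no move, to the tenth.

With 164 pairs of 66 reactions of this class counted, the same change of the kind of energy moves a barrier by 2.6 kcal/mol in the median and a pair's gap by 0.1 kcal/mol, sizes without sign; eight of ten gaps move by 0.2 kcal/mol or less; 102 of the pairs have a gap that is called in electronic energy: in the zero-point-corrected energy the order is kept in 97 of these, turned round in none and too close to call in 5; the count holds this pair too.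

When a further pair of the class is taken up, the gap in the zero-point-corrected energy is usually found within 0.2 kcal/mol of the gap in electronic energy; against a gap's 0.1 kcal/mol, a barrier's own median move is 2.6 kcal/mol: twice as much or more; the 0.2 kcal/mol comes from the spread of the gaps' moves and holds nothing of the error of the harmonic treatment.

The gap of this pair moves by 0.0 kcal/mol, which lies within the 0.2 kcal/mol of eight in ten; and the order stands: the lower barrier is the 3-pyridyl member's in electronic energy and in the zero-point-corrected energy.

How often such an estimate holds was counted on some computed cases of the class; for further cases it may hold less often.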